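Question: trace the step `C[C:6](=[CH2:8])[C:9](CC#N)=[N+:3]=[N-:4]>>C[C:6]1=[C:9](CC#N)[N:3]=[N:4][CH2:8]1` along its path and state where its transition state lies and how high its barrier is.

Answer: One bond has to be made, C8-N4, which joins the methylene end of the alkene to the terminal nitrogen of the diazo group. No bond has to be broken outright. As drawn, C8-C6 and C9-N3 drop to single bonds and C6-C9 rises to a double bond, while N3-N4 is drawn double on both sides. As drawn, from left to right, this step is a 1,5-electrocyclisation of a vinyldiazo compound to a 3H-pyrazole.

C6 carries a methyl group and C9 carries a methylene group bearing the cyano group; both substituents stay on their atoms from one side of the arrow to the other, and the cyano group keeps its triple bond. In the reactant N3 stands between C9 and N4, with the formal plus charge on N3 and the formal minus charge on N4; the drawn product has neither charge. The atoms C8, C6, C9, N3 and N4 form an open chain in the reactant, and C8-N4 closes it, so a ring appears. The product as drawn holds a five-membered ring, with one carbon-carbon double bond and one nitrogen-nitrogen double bond in it.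

Bond orders are Wiberg bond orders in the IAO basis and charges are IAO charges. The setting, unless another is named: electronic energy, B3LYP-D3(BJ)/def2-SVP, the gas phase, with a barrier measured from the minimum at the reactant end of the path. The bond to watch along the path is C8-N4, between the methylene carbon C8 and the terminal nitrogen N4. At 4% of the stretch of the path in which the bonds change, the electronic energy at B3LYP-D3(BJ)/def2-SVP in the gas phase is 13.6 kcal/mol above the minimum at the reactant end of the path, with C8-N4 at 2.58 Å (bond order 0.14).

Where does the transition state lie? The transition state lies at 41% of the stretch of the path in which the bonds change. Judged by how far the bond change has come at the transition state, 39% (under 40% early, over 60% late), the transition state is early; the per cent of the stretch says where it lies on the way, which is another measure. The path runs in one stage.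

How high does that transition state stand? The calculation gives a 23.0 kcal/mol barrier above the minimum at the reactant end of the path, in electronic energy at B3LYP-D3(BJ)/def2-SVP in the gas phase. Alongside it stands a 23.7 kcal/mol barrier above the minimum at the reactant end of the path, in electronic energy at ωB97M-V/def2-TZVP//B3LYP-D3(BJ)/def2-SVP in the gas phase.

Where on the path does C8-N4 reach the midpoint of its change? C8-N4 has made half of its change by 49% of the stretch of the path in which the bonds change. Turning to C8-N4 once more, at 73% of the stretch of the path in which the bonds change, the electronic energy at B3LYP-D3(BJ)/def2-SVP in the gas phase is 10.9 kcal/mol above the minimum at the reactant end of the path, with C8-N4 at 1.87 Å (bond order 0.81).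

From the point at 73% of that stretch the energy has 22.8 kcal/mol yet to fall to the minimum at the product end of the path. The step comes out at a -11.9 kcal/mol reaction energy between the minima at the two ends of the path, in electronic energy at B3LYP-D3(BJ)/def2-SVP in the gas phase.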